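`CS[C:11]1=[C:5](C)[C@@:10]2(C(F)(F)F)[C:3](=O)[O:2][C@@H:7]1[CH:1]=[CH:9]2>>O=[C:3]=[O:2].CS[c:11]1[cH:7][cH:1][cH:9][c:10](C(F)(F)F)[c:5]1C`

`CS[C:11]1=[C:5](C)[C@:10]2(Cl)[C:3](=O)[O:2][C@H:7]1[CH:1]=[CH:9]2>>O=[C:3]=[O:2].CS[c:11]1[cH:7][cH:1][cH:9][c:10](Cl)[c:5]1C`

The two reactions drawn here belong to one class: read from left to right, each is a retro-Diels-Alder loss of carbon dioxide from the bicyclic adduct of a 2-pyrone and an alkyne.

The single change between the two structures is the group on C10: the trifluoromethyl member carries a trifluoromethyl group there, and the chloro member carries a chlorine atom. All other atoms of the two reactants are drawn alike, apart from the opposite handedness of the two bicycles, which is arbitrary and does not affect the barriers. Each reactant is a bridged bicycle with C10 and C7 as its bridgeheads, and three bridges run between these two atoms. One bridge is a lactone unit: C3, a carbonyl carbon, is attached to C10, and O2, the ring oxygen, is attached to C7. The second bridge is the double bond between C9 and C1. The third is the double bond between C5 and C11, with a methyl group on C5 and a methylthio group on C11. C10-C3 breaks and C7-O2 breaks, the same two bonds in both reactions. No bond forms between atoms that are unbonded in the reactant. The lactone bridge leaves as carbon dioxide, made up of C3, O2 and the carbonyl oxygen. The atoms C10, C5, C11, C7, C1 and C9 make up the benzene ring of the second product, which keeps the methylthio group on C11, the methyl group on C5 and the varied group on C10. The changed group sits directly on a reacting atom: C10 is one end of the C10-C3 bond that breaks. C7-O2 has its carbon end at the other bridgehead.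

All barriers here are electronic energies in the gas phase; gaps of 1.0 kcal/mol or less are left uncalled; either member's barrier starts from the reactant at its lowest located minimum; no structure is optimised anew for either level: the geometries are those of B3LYP-D3(BJ)/def2-SVP.

The trifluoromethyl member's barrier stands at 16.3 kcal/mol and the chloro member's at 15.1 kcal/mol at B3LYP-D3(BJ)/def2-SVP: the chloro member has the lower barrier, by 1.2 kcal/mol.

At ωB97M-V/def2-TZVP, the trifluoromethyl member has a barrier of 21.0 kcal/mol and the chloro member one of 19.8 kcal/mol; the gap is 1.2 kcal/mol, and the lower barrier is the chloro member's.

The barriers move by +4.7 kcal/mol for the trifluoromethyl member and by +4.7 kcal/mol for the chloro member between B3LYP-D3(BJ)/def2-SVP and ωB97M-V/def2-TZVP: taken as the chloro member's barrier less the trifluoromethyl member's, the gap is -1.2 kcal/mol before the change and after, the same to the tenth.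

Across 329 counted pairs of 247 reactions in this class, the same change of level moves a barrier by 4.9 kcal/mol in the median and a pair's gap by 0.2 kcal/mol, sizes without sign; eight of ten gaps move by 0.4 kcal/mol or less; of the 129 pairs whose gap is called at B3LYP-D3(BJ)/def2-SVP, the order at ωB97M-V/def2-TZVP is the same in 118, the reverse in none and too close to call in 11; this pair is one of those counted.

If a further pair of this class is in question, the estimate of the gap at ωB97M-V/def2-TZVP is the gap at B3LYP-D3(BJ)/def2-SVP, to within 0.4 kcal/mol in eight cases of ten; the barriers themselves move at least twice as far: 4.9 kcal/mol in the median against 0.2 kcal/mol; the 0.4 kcal/mol comes from the spread of the gaps' moves and says nothing of the error of either level.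

Worked on this pair: a move of 0.0 kcal/mol, within the allowance of 0.4 kcal/mol; the pair's order holds: the chloro member has the lower barrier at B3LYP-D3(BJ)/def2-SVP and at ωB97M-V/def2-TZVP.

How often such an estimate holds was counted on some computed cases of the class; for further cases it may hold less often.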